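`COC(OC)/[CH:9]=[CH:4]/[CH2:5][N+:6](C)(C)[O-:8]`

A: On the left, C9 carries a dimethoxymethyl group and is doubly bonded to C4. C5 is a methylene carbon between C4 and N6. N6 bears two methyl groups and the oxygen O8, with a formal plus on nitrogen and a formal minus on oxygen.

B: Show me the whole step.

A: `COC(OC)/[CH:9]=[CH:4]/[CH2:5][N+:6](C)(C)[O-:8]>>COC(OC)[C@@H:9]([CH:4]=[CH2:5])[O:8][N:6](C)C`

B: What changes across the arrow?

A: C9-O8 forms, C5-N6 breaks, C4-C5 rises to a double bond and C9-C4 drops to a single bond. The right side carries no formal charges, and C9 now holds the acetal group and a vinyl group.

B: Name it.

A: As drawn, from left to right, this step is a [2,3]-Meisenheimer rearrangement of an allylic amine oxide.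

B: What would someone reason from the structures alone?

A: The forecaster pictured one concerted shift with no charged intermediate. The forecaster reasoned that the separated charges of the reactant would be poorly stabilised. It expected the neutral product to gain a strong carbon-oxygen bond in place of a weaker carbon-nitrogen bond. It concluded that the step should be clearly downhill.

B: And the climb?

A: The forecaster thought the acetal would slightly lower the electron density at C9. It expected that to nudge the barrier upward.

B: How high is it, and on what scale?

A: Unless something else is named, an energy here is an electronic energy at ωB97M-V/def2-TZVP on geometries from B3LYP-D3(BJ)/def2-SVP in the gas phase and a barrier is counted from the reactant at its lowest located minimum. The calculation gives an 18.8 kcal/mol barrier above the reactant at its lowest located minimum, in electronic energy at ωB97M-V/def2-TZVP//B3LYP-D3(BJ)/def2-SVP in the gas phase.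

The blind forecast of 23.0 kcal/mol for the barrier in electronic energy above the reactant at its lowest located minimum at ωB97M-V/def2-TZVP//B3LYP-D3(BJ)/def2-SVP in the gas phase proved 4.2 kcal/mol too high.

B: Go through the kinds of energy. What about zero-point energy?

A: Its inclusion brings a 17.0 kcal/mol barrier above the reactant at its lowest located minimum, in electronic energy with zero-point energy at ωB97M-V/def2-TZVP//B3LYP-D3(BJ)/def2-SVP in the gas phase.

B: Enthalpy?

A: Here the saddle point stands at a 17.0 kcal/mol barrier above the reactant at its lowest located minimum, in enthalpy at ωB97M-V/def2-TZVP//B3LYP-D3(BJ)/def2-SVP in the gas phase.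

B: Free energy?

A: Harmonic modes give a 16.8 kcal/mol barrier above the reactant at its lowest located minimum, in free energy (harmonic, 1 atm) at ωB97M-V/def2-TZVP//B3LYP-D3(BJ)/def2-SVP in the gas phase. The low modes after Grimme give a 16.8 kcal/mol barrier above the reactant at its lowest located minimum, in free energy (low modes after Grimme, 1 atm) at ωB97M-V/def2-TZVP//B3LYP-D3(BJ)/def2-SVP in the gas phase.

B: What does a standard state do?

A: The standard state of a dissolved species is a fixed molar concentration, where a gas is referred to a fixed pressure.

B: And on the molar scale?

A: The harmonic treatment reaches a 16.8 kcal/mol barrier above the reactant at its lowest located minimum, in free energy (harmonic, 1 M) at ωB97M-V/def2-TZVP//B3LYP-D3(BJ)/def2-SVP in the gas phase. The low-mode treatment reaches a 16.8 kcal/mol barrier above the reactant at its lowest located minimum, in free energy (low modes after Grimme, 1 M) at ωB97M-V/def2-TZVP//B3LYP-D3(BJ)/def2-SVP in the gas phase.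

B: Where does the step lead?

A: The step shows a -17.4 kcal/mol reaction energy between the minima at the two ends of the path, in electronic energy at B3LYP-D3(BJ)/def2-SVP in the gas phase. The path gives a -14.3 kcal/mol reaction energy between the minima at the two ends of the path, in electronic energy at ωB97M-V/def2-TZVP//B3LYP-D3(BJ)/def2-SVP in the gas phase. The comparison yields a -14.6 kcal/mol reaction energy between the reactant and the product, each at its lowest located minimum, in electronic energy at ωB97M-V/def2-TZVP//B3LYP-D3(BJ)/def2-SVP in the gas phase.

The blind forecast of -22.0 kcal/mol for the reaction energy in electronic energy between the reactant and the product, each at its lowest located minimum at ωB97M-V/def2-TZVP//B3LYP-D3(BJ)/def2-SVP in the gas phase proved 7.4 kcal/mol too low.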